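`CC(=O)[N-:7]/[N+:1](C)=[N:9]/C(F)(F)F.Cl[C:3]#[CH:6]`

Look at the drawing before anything else. The dipole `CC(=O)[N-:7]/[N+:1](C)=[N:9]/C(F)(F)F` carries an acetyl group on the negatively charged N7, a methyl group on the central N1 and a trifluoromethyl group on N9. Its partner is a terminal alkyne with a hydrogen on C6 and one group on C3. In one member that alkyne is `[CH:6]#[C:3]Cl`, with chlorine on C3; in the other it is `[CH:6]#[C:3]C(F)(F)F`, with a trifluoromethyl group on C3. The chloro member runs as `CC(=O)[N-:7]/[N+:1](C)=[N:9]/C(F)(F)F.Cl[C:3]#[CH:6]>>CC(=O)[N:7]1[N:1](C)[N:9](C(F)(F)F)[CH:6]=[C:3]1Cl`. N9-C6 and N7-C3 form, and N7, N1, N9, C6 and C3 close into a ring. The one group that differs sits directly on C3, an atom that gains a bond.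

The forecaster reasoned that the anionic N7 would supply the main push, with electrons running from the dipole into the empty pi orbital of the alkyne. It reasoned that whatever pulled that orbital down should bring the barrier down. A trifluoromethyl group was expected to do this strongly by induction alone, while chlorine should partly cancel its own pull through its lone pairs. The forecaster thought, probably mistakenly, that the trifluoromethyl group would also put the larger orbital coefficient on C3, right where N7 would attack; such a group usually puts it on the far carbon, C6. The forecaster judged that the size of that group beside the acetyl group would take back part of the gain. The forecaster concluded that the trifluoromethyl member should have the lower barrier, and it put a figure on the gap.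

Unless something else is named, an energy here is an electronic energy at ωB97M-V/def2-TZVP on geometries from B3LYP-D3(BJ)/def2-SVP in the gas phase, and a barrier is counted from the separated molecules. On the order of the two barriers, the blind forecast that the trifluoromethyl member would have the lower barrier holds: the barrier in electronic energy above the separated molecules at ωB97M-V/def2-TZVP//B3LYP-D3(BJ)/def2-SVP in the gas phase for the trifluoromethyl member, 12.7 kcal/mol, is lower than that for the chloro member, 16.1 kcal/mol. As for the width of the gap, the blind forecast of 2.0 kcal/mol for the gap by which the trifluoromethyl member would lie below the other, both barriers taken in electronic energy above the separated molecules at ωB97M-V/def2-TZVP//B3LYP-D3(BJ)/def2-SVP in the gas phase, came out 1.4 kcal/mol too small, which counts as a hit. Written out from one member to the other, the barrier in electronic energy above the separated molecules at ωB97M-V/def2-TZVP//B3LYP-D3(BJ)/def2-SVP in the gas phase of the trifluoromethyl member lies 3.4 kcal/mol below that of the chloro member.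

Next come the transition states. The change sits on C3, and the bond to ask about is N7-C3, then N9-C6 at the terminal carbon. By bond order is meant the Wiberg bond order in the IAO basis, at B3LYP-D3(BJ)/def2-SVP. Bond by bond, the two members are about the same in the mean share of their change in bond order that the two forming bonds have made, the share of its change in bond order that N9-C6 has made, the share of its change in bond order that N7-C3 has made and the synchronicity, all at the transition state. Along the path, the transition state is early in both members.

Both paths end in a ring, `CC(=O)N1C(Cl)=CN(C(F)(F)F)N1C` for the chloro member and `CC(=O)N1C(C(F)(F)F)=CN(C(F)(F)F)N1C` for the trifluoromethyl member. The reaction energy in electronic energy between the separate, relaxed molecules of the two sides at ωB97M-V/def2-TZVP//B3LYP-D3(BJ)/def2-SVP in the gas phase for the trifluoromethyl member, -67.3 kcal/mol, is lower than that for the chloro member, -64.3 kcal/mol. With the energies of the geometry method alone, the barrier in electronic energy above the separated molecules at B3LYP-D3(BJ)/def2-SVP in the gas phase for the chloro member, 9.9 kcal/mol, is higher than that for the trifluoromethyl member, 6.4 kcal/mol.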